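A: Start from the reactant as drawn, `C=[C:2]([O:7]C)/[CH:9]=[O+:3]\[C-:5](C)C`. C2 carries a terminal methylene group and the methoxy oxygen O7, and it is joined to C9. C9 is doubly bonded to O3, which bears the formal positive charge. O3 is bonded to C5, which bears the formal negative charge and two methyl groups.

B: And the product?

A: `C=[C:2]=[CH:9][O:3][C:5](C)(C)[O:7]C`. The methoxy group now sits on C5, beside the two methyl groups and O3. C2 has become the middle carbon of an allene, with C9 on one side and the methylene end on the other. Both formal charges are gone.

B: So which bonds have to change?

A: C5-O7 forms and O7-C2 breaks, in the same step. C9-C2 rises to a double bond and C9-O3 drops to a single bond, as the drawings show. The methoxy group moves from C2 to C5.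

B: Where were the geometries found?

A: The saddle point and the minima on both sides were optimised at B3LYP-D3(BJ)/def2-SVP in the gas phase. Every other level is a single point on those geometries.

B: Then two questions stand open. How high is the barrier at the level of the geometry, and how does the number differ at the other levels?

A: The convention comes before any number: energies are given in electronic energy at B3LYP-D3(BJ)/def2-SVP in the gas phase, unless something else is named, and a barrier is counted from the minimum at the reactant end of the path.

B: Begin with the dispersion term, which separates the two levels that share a basis set.

A: At B3LYP-D3(BJ)/def2-SVP, in electronic energy, the D3(BJ) dispersion term lowers the barrier, counted from the minimum at the reactant end of the path, by 1.6 kcal/mol.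

B: Next the two levels with the other basis set, one after another. What does the step to each do to the barrier?

A: Set against B3LYP-D3(BJ)/def2-SVP, M06-2X/def2-TZVP//B3LYP-D3(BJ)/def2-SVP lowers the barrier, counted from the minimum at the reactant end of the path, by 8.7 kcal/mol, both in electronic energy in the gas phase.

B: And the last one?

A: Set against B3LYP-D3(BJ)/def2-SVP, ωB97M-V/def2-TZVP//B3LYP-D3(BJ)/def2-SVP lowers the barrier, counted from the minimum at the reactant end of the path, by 12.6 kcal/mol, both in electronic energy in the gas phase.

B: Now the barriers themselves, in the same order of levels.

A: For the migration of the methoxy group, the barrier in electronic energy above the minimum at the reactant end of the path in the gas phase, always with the saddle point and the minima on both sides as optimised at B3LYP-D3(BJ)/def2-SVP, comes to 27.1 kcal/mol at B3LYP-D3(BJ)/def2-SVP, 28.7 kcal/mol at B3LYP/def2-SVP, 18.4 kcal/mol at M06-2X/def2-TZVP and 14.5 kcal/mol at ωB97M-V/def2-TZVP.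

B: What about the energy between the two minima, level by level?

A: The geometry's own level yields a reaction energy of -29.4 kcal/mol in electronic energy between the minima at the two ends of the path at B3LYP-D3(BJ)/def2-SVP in the gas phase. With the dispersion term left out, the calculation has a reaction energy of -29.5 kcal/mol in electronic energy between the minima at the two ends of the path at B3LYP/def2-SVP//B3LYP-D3(BJ)/def2-SVP in the gas phase.

B: And the two remaining levels?

A: The single points give a reaction energy of -38.9 kcal/mol in electronic energy between the minima at the two ends of the path at M06-2X/def2-TZVP//B3LYP-D3(BJ)/def2-SVP in the gas phase, and then a reaction energy of -40.9 kcal/mol in electronic energy between the minima at the two ends of the path at ωB97M-V/def2-TZVP//B3LYP-D3(BJ)/def2-SVP in the gas phase.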